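How far is the barrier of `CC(=O)[C:4]#[CH:7].C[S:6][OH:9]>>CC(=O)/[CH:4]=[CH:7]/[S@@:6](C)=[O:9]` corrected, and what margin do I keep on a further step of this kind?

C4-H9 and C7-S6 have to be made, and O9-H9 has to be broken. The step drawn here, read from left to right, is a syn addition of a sulfenic acid to an alkyne over five centres, giving the vinyl sulfoxide. The alkyne is also a ketone: C4 bears the acetyl group, and C7 bears the terminal hydrogen. In the sulfenic acid, S6 bears a methyl group and O9, and O9 bears H9. In the product, C4-C7 is a double bond. C4 now bears the acetyl group and the former H9, and C7 bears its own hydrogen and S6. S6, a stereocentre as drawn, bears the methyl group and a doubly bonded O9.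

The two barriers told here count from the separated molecules; in this class two molecules meet at the saddle point; all at B3LYP-D3(BJ)/def2-SVP in the gas phase, the geometries and harmonic frequencies too. No vibration is ever at rest; what all of them keep at absolute zero is the zero-point energy, and its change enters the barrier. This step's correction, -0.1 kcal/mol, is the barrier with zero-point energy, 2.7 kcal/mol, less the electronic barrier, 2.8 kcal/mol. 338 steps of the class are counted: their median correction is -1.3 kcal/mol, and four of five run from -1.6 kcal/mol to -0.7 kcal/mol; this step's correction lies over that range. With only the electronic barrier of a further step in hand: take off 1.3 kcal/mol, keep 0.6 kcal/mol as margin; at least four of five counted steps lay inside. Applied here the rule yields 1.5 kcal/mol, the calculation 2.7 kcal/mol; that leaves 1.2 kcal/mol, which is outside the margin.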